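I start with the drawing. The reactant is `C[NH:6][C:7](N)(N)[CH2:5][OH:3]`. C7 carries two amino groups, and it also carries N6, the nitrogen of a methylamino group. Next to C7 sits C5, a methylene carbon. C5 carries O3, the oxygen of a hydroxyl group. The four neighbours of C7 are two amino groups, N6 and C5.

Now the other side. The product is `C[NH:6][CH2:5][C:7](N)(N)[OH:3]`. Here N6 sits on C5 and O3 sits on C7. The two amino groups stay on C7 on both sides of the arrow. The two carbons stay joined. C5 stays a methylene carbon. N6 keeps its methyl group and its hydrogen, and O3 keeps its hydrogen. So no hydrogen changes its partner as drawn. The methylamino group and the hydroxyl group simply trade places across the two carbons.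

I write down the changes. C5-N6 forms. C7-O3 forms. C5-O3 breaks. C7-N6 breaks. That is two bonds made and two bonds lost, all among the same four atoms: C5, C7, N6 and O3.

I fix my terms now. What follows is electronic energy at B3LYP-D3(BJ)/def2-SVP in the gas phase wherever nothing else is named, with each barrier counted from the minimum at the reactant end of the path. Also, by bond order is meant the Wiberg bond order in the IAO basis.

Three things are open for me. Where on the path does the transition state lie? How high is it? Do the four bonds change together, or one after the other? I take them in that order, walking from the reactant end toward the product end.

Location comes first. The transition state comes at 45% of the stretch of the path in which the bonds change. Judged by how far the bond changes have come, the transition state is central. Settled.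

Next, the height of that top. The calculation gives a barrier in electronic energy above the minimum at the reactant end of the path at B3LYP-D3(BJ)/def2-SVP in the gas phase that comes to 78.5 kcal/mol, and beside it stands a barrier in electronic energy above the minimum at the reactant end of the path at ωB97M-V/def2-TZVP//B3LYP-D3(BJ)/def2-SVP in the gas phase that comes to 81.3 kcal/mol. I note both and move on.

I step onward along the path. What do I look at here? All four bonds at once, lengths and bond orders side by side. At 51% of the stretch of the path in which the bonds change the electronic energy at B3LYP-D3(BJ)/def2-SVP in the gas phase is 74.6 kcal/mol above the minimum at the reactant end of the path, with C5-N6 at 1.80 Å (bond order 0.63), C7-O3 at 2.30 Å (0.16), C5-O3 at 2.02 Å (0.24), C7-N6 at 2.31 Å (0.14).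

Now the sequence. Is this one event, or several? The path runs in one stage. Good, that part is answered. Is there an order inside that one stage? Along the path C7-O3 lags behind C5-O3, and along the path C7-O3 lags behind C7-N6. I want the marks for those three bonds on the path. C7-N6 is half changed at 27% of the stretch of the path in which the bonds change. C5-O3 is half changed at 41% of that stretch. C7-O3 is half changed at 74% of that stretch. I take those as they stand.

One place remains to inspect, the close of the stretch. The same four bonds are my check again, with the new carbon-oxygen bond as the one I watch.

At 100% of the stretch of the path in which the bonds change the electronic energy at B3LYP-D3(BJ)/def2-SVP in the gas phase is 12.3 kcal/mol above the minimum at the reactant end of the path, with C5-N6 at 1.44 Å (bond order 1.03), C7-O3 at 1.65 Å (0.75), C5-O3 at 2.32 Å (0.02), C7-N6 at 2.56 Å (0.04). At 100% of that stretch the path is not yet at its end: the energy there lies 14.8 kcal/mol above the minimum at the product end of the path. For the whole path I note a reaction energy of -2.5 kcal/mol in electronic energy between the minima at the two ends of the path at B3LYP-D3(BJ)/def2-SVP in the gas phase.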